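The forecaster saw the structures, the bonds that change, the level and the medium, and it saw no number of the calculation. The step is `OC[C@@]1(c2c(F)c(F)c(F)c(F)c2F)[C@H](O)[C@@H](O)C[N@@+:9]1([CH2:5][CH:7]=[CH2:1])[O-:3]>>c1(c(F)c(F)c(F)c([C@]2(CO)[C@@H]([C@@H](O)C[N:9]2[O:3][CH2:1][CH:7]=[CH2:5])O)c1F)F`. In kind, the step is a [2,3]-sigmatropic shift of an N-allyl amine oxide.

In the reactant, C5 is bonded to N9, which carries a formal positive charge and the negatively charged O3. C1 and C7 form the double bond of the allyl group. In the product, O3 is bonded to C1 and N9 is neutral. C5-N9 breaks and C1-O3 forms, while C1-C7 drops to a single bond and C7-C5 becomes double. The quaternary ring carbon next to N9 bears a pentafluorophenyl group and a hydroxymethyl group, and the ring also carries two hydroxyl groups.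

The forecaster reasoned that C5-N9 would be stretched at the transition state because the positively charged N9 should be a good leaving centre. C1-O3 was expected to be long there since O3 should reach C1 only weakly. The forecaster reasoned that two opposing influences should act on the barrier. The forecaster argued that the heavily substituted ring carbon should favour loss of the allyl group and that the electron-withdrawing aryl group should make N9 a better leaving centre. Both effects should lower the barrier slightly. The forecaster expected the hydroxymethyl and ring hydroxyl groups to make weak contacts with O3. These contacts should stabilise the reactant minimum, and part of that stabilisation should be lost as the charge on O3 falls. The forecaster concluded that these influences would nearly cancel, with the contacts slightly dominant.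

The calculation comes next. Gas-phase electronic energy is meant, measured from the path's first minimum. Behind energies and structures stands OrbMol v2 (a neural network potential).

The calculation returns a reaction energy of -8.4 kcal/mol from start to end of the path. This step has a 28.6 kcal/mol barrier; the blind guess of 20.0 kcal/mol for the barrier lies 8.6 kcal/mol under the calculated value. The path started from one initial conformer.

Wiberg bond orders come from GFN2-xTB. The allyl unit shows C7-C5 with a bond order of 1.44 in the transition state and C1-C7 with a bond order of 1.52. The breaking bond appears as C5-N9 measuring 1.50 Å at the path's start and C5-N9 measuring 2.04 Å at the saddle. The forecast of 2.00 Å for C5-N9 is 0.04 Å shorter than the calculated value. The same picture gives C5-N9 with a bond order of 0.37. The new bond shows C1-O3 of length 1.43 Å at the product end. The same bond has C1-O3 with a bond order of 0.32 in the transition structure and C1-O3 measuring 2.08 Å at the saddle point. The forecast of 2.15 Å for C1-O3 is 0.07 Å longer than the calculated value. The potential stands in for ωB97M-V/def2-TZVPD. To agree with DFT on steps of this kind, the energy of the saddle point was lowered by three tenths of a kcal/mol. Not drawn is a hydrogen bond at all three points, from a hydroxyl hydrogen to O3.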